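Look at the drawing with me before anything else. The reactant `C[c:7]1[cH:2]o[n:3](C)[c:8]1=[O:4]` is a five-membered ring: C7 carries a methyl group, C2 carries a hydrogen and is joined to the ring oxygen, that oxygen is joined to N3, N3 carries a methyl group of its own, and C8 bears the carbonyl oxygen O4. The product `C[C:7]([C@H:2]1O[N:3]1C)=[C:8]=[O:4]` has a three-membered ring made of C2, the ring oxygen and N3, and beside it a chain running from C7 through C8 to O4.

Which bonds have to change? N3-C2 forms. N3-C8 breaks. The reacting atoms N3, C2, C7 and C8 make a ring of four atoms at the transition state. In the drawing C7-C2 drops to a single bond, while C8-C7 rises to a double bond.

What would you say from the structures alone? A forecaster who saw no number reasoned that the reactant is a conjugated ring with an amide-like bond from nitrogen to the carbonyl carbon. It reasoned that the product offers only a small ring with two heteroatoms and a reactive cumulene. The forecaster concluded that the step should be strongly uphill, so the transition state should be late. The forecaster argued that C2 could bond to N3 only once the ring has opened, so N3-C8 was expected to change before N3-C2. The forecaster thought that a ring-opened species would have no stabilisation of its own, so the path should run in one stage. For the height, the forecaster reasoned from the lost conjugation and from poor overlap in the shift.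

Now walk the path. Two conventions come before the numbers: barriers are counted from the minimum at the reactant end of the path; unless something else is named they are given in electronic energy, in the gas phase, at B3LYP-D3(BJ)/def2-SVP; and the charges are IAO charges and the bond orders are of Wiberg's kind, in the IAO basis.

Where do the nitrogen and its two carbon partners stand at the start of the stretch? The calculation gives this answer for the molecule: at 3% of the stretch of the path in which the bonds change the electronic energy at B3LYP-D3(BJ)/def2-SVP in the gas phase is 66.7 kcal/mol above the minimum at the reactant end of the path, with N3-C2 at 1.94 Å (bond order 0.05), N3-C8 at 1.52 Å (0.92).

Keep your eye on the same two distances and go to the top. How high is it? The calculation gives a barrier of 86.9 kcal/mol in electronic energy above the minimum at the reactant end of the path at B3LYP-D3(BJ)/def2-SVP in the gas phase. On the same geometry the second method gives a barrier of 84.2 kcal/mol in electronic energy above the minimum at the reactant end of the path at ωB97M-V/def2-TZVP//B3LYP-D3(BJ)/def2-SVP in the gas phase. On the height: the blind forecast of 52.0 kcal/mol for the barrier in electronic energy above the minimum at the reactant end of the path at B3LYP-D3(BJ)/def2-SVP in the gas phase was 34.9 kcal/mol too low.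

Where on the stretch is that top? According to the calculation, the transition state comes at 22% of the stretch of the path in which the bonds change. On its position: the blind forecast that the transition state would be late does not hold: judged by how far the bond changes have come, the transition state is central.

How do the two bonds to N3 share the work? For the new bond the calculation finds that N3-C2 is half changed at 21% of the stretch of the path in which the bonds change, and for the old one that N3-C8 is half changed at 35% of that stretch. On the sequence: the blind forecast that N3-C8 would change before N3-C2 along the path has the numbers leaning against it: they put N3-C2 ahead, though not by enough on every measure for a firm call.

Is there a resting place on the way? On the shape of the path: the forecast that the path would run in one stage holds: the path has a single stage.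

Finally go to the product end and look once again at N3 and its two carbons, where the calculation finds that at 98% of the stretch of the path in which the bonds change the electronic energy at B3LYP-D3(BJ)/def2-SVP in the gas phase is 59.4 kcal/mol above the minimum at the reactant end of the path, with N3-C2 at 1.42 Å (bond order 0.97), N3-C8 at 2.25 Å (0.11).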